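`CC(C)(C)[C:8](=[O:4])[CH2:6][B:2]1OCCCO1`

Note to self, reading the drawing first: C8 is a carbonyl carbon bearing a tert-butyl group, and next to it C6 is a methylene carbon bonded to B2, whose two other neighbours are the oxygens of a six-membered ring made of boron, two oxygens and three methylene carbons: `CC(C)(C)[C:8](=[O:4])[CH2:6][B:2]1OCCCO1>>CC(C)(C)[C:8]([O:4][B:2]1OCCCO1)=[CH2:6]`. The step drawn here, read from left to right, is a 1,3-shift of boron from carbon to oxygen in an alpha-boryl ketone. On the left stands a ketone with a boryl group on its alpha carbon: O4 is doubly bonded to C8, and boron has three neighbours, with C6 as its one carbon partner. On the right stands an alkene with a methylene end, C6, whose other alkene carbon, C8, carries O4, and that oxygen links C8 to the boron. Boron now has three oxygen neighbours and no carbon neighbour. Each side is a single neutral molecule, and the two are isomers. At boron, B2-O4 is the new bond and B2-C6 is lost. Along the chain, C6-C8 rises to a double bond and C8-O4 drops to a single bond.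

The two levels differ in how the energy is computed, not in the structures: the geometries are those of B3LYP-D3(BJ)/def2-SVP; reaction energies are differences between the reactant and the product, each at its lowest located minimum; the comparison is of electronic energies in the gas phase. This step's reaction energy is -13.3 kcal/mol at M06-2X/def2-TZVP and -9.7 kcal/mol at ωB97M-V/def2-TZVP; the shift is +3.6 kcal/mol. Among the 88 steps counted for this class, shifts run from +2.5 kcal/mol to +3.7 kcal/mol in eight cases of ten, with a median of +3.2 kcal/mol; among those counted, this step lies inside that span. For a further step in this class, the reaction energy at ωB97M-V/def2-TZVP is estimated as the one at M06-2X/def2-TZVP plus 3.2 kcal/mol, with a margin of 0.7 kcal/mol, that span's farthest reach from its median; the margin tells how well the one level can stand in for the other in this class, not how accurate either is. This step by the rule: -13.3 kcal/mol plus 3.2 kcal/mol comes to -10.1 kcal/mol; the calculation at ωB97M-V/def2-TZVP has -9.7 kcal/mol, 0.4 kcal/mol away, inside the margin; if the 3.2 kcal/mol is left out, the gap comes to 3.6 kcal/mol.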